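`CC(C)(c1c(F)c(F)c(F)c(F)c1F)[CH:9]=[O+:4][BH3-:1]`

Look at what is drawn, and take the atoms one at a time. C9 carries one hydrogen and a double bond to O4, and its other neighbour is a quaternary carbon bearing two methyl groups and a pentafluorophenyl ring. O4 has a formal positive charge and is bonded to B1. B1 has a formal negative charge and three hydrogens, and one of them is H1. Here is the step: `CC(C)(c1c(F)c(F)c(F)c(F)c1F)[CH:9]=[O+:4][BH3-:1]>>CC(C)(c1c(F)c(F)c(F)c(F)c1F)[CH2:9][O:4][BH2:1]`. As drawn, from left to right, this step is a hydride shift from boron to carbon in the Lewis adduct of a borane and a carbonyl compound. What must change? H1-C9 forms and B1-H1 breaks, while C9-O4 drops to a single bond. On the right you see a neutral boron with two hydrogens, and C9 carries two hydrogens.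

What would you expect before any calculation? The forecaster reasoned that the bond from O4 to B1 should leave C9 strongly positive. It reasoned that H1 would stand close to C9 on a negatively charged boron. The forecaster thought that C9 taking the hydride should turn the boron neutral and spare the step any charge separation. The forecaster judged that the group on C9 should not raise the barrier much. The forecaster argued that the fluorinated ring should draw density away and make C9 slightly keener for the hydride. It expected an easy climb. And the energy of the whole step? The forecaster reasoned that a strong boron-oxygen bond and a carbon-hydrogen bond would be gained at the cost of a boron-hydrogen bond and the pi part of the carbonyl. It expected the step to run strongly downhill.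

How high is the climb, then? What follows is electronic energy at ωB97M-V/def2-TZVP on geometries from B3LYP-D3(BJ)/def2-SVP in the gas phase wherever nothing else is named, with each barrier counted from the reactant at its lowest located minimum. The saddle point stands at a 14.2 kcal/mol barrier in electronic energy above the reactant at its lowest located minimum at ωB97M-V/def2-TZVP//B3LYP-D3(BJ)/def2-SVP in the gas phase. The blind forecast of 9.0 kcal/mol for the barrier in electronic energy above the reactant at its lowest located minimum at ωB97M-V/def2-TZVP//B3LYP-D3(BJ)/def2-SVP in the gas phase came out 5.2 kcal/mol too low.

But which number is the barrier? One saddle point can carry several, all correct, so walk through them. What does zero-point energy bring? You get a 13.3 kcal/mol barrier in electronic energy with zero-point energy above the reactant at its lowest located minimum at ωB97M-V/def2-TZVP//B3LYP-D3(BJ)/def2-SVP in the gas phase. Enthalpy comes next, with a 12.9 kcal/mol barrier in enthalpy above the reactant at its lowest located minimum at ωB97M-V/def2-TZVP//B3LYP-D3(BJ)/def2-SVP in the gas phase. Free energy then gives a 14.1 kcal/mol barrier in free energy (harmonic, 1 atm) above the reactant at its lowest located minimum at ωB97M-V/def2-TZVP//B3LYP-D3(BJ)/def2-SVP in the gas phase. Give the low modes their own treatment and you have a 13.8 kcal/mol barrier in free energy (low modes after Grimme, 1 atm) above the reactant at its lowest located minimum at ωB97M-V/def2-TZVP//B3LYP-D3(BJ)/def2-SVP in the gas phase. For a dissolved species, the standard state is the reference concentration at which its free energy is quoted. On that footing you find a 14.1 kcal/mol barrier in free energy (harmonic, 1 M) above the reactant at its lowest located minimum at ωB97M-V/def2-TZVP//B3LYP-D3(BJ)/def2-SVP in the gas phase. The same footing with the low modes treated separately offers a 13.8 kcal/mol barrier in free energy (low modes after Grimme, 1 M) above the reactant at its lowest located minimum at ωB97M-V/def2-TZVP//B3LYP-D3(BJ)/def2-SVP in the gas phase.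

Where does the step lead? The path ends with a -38.0 kcal/mol reaction energy in electronic energy between the minima at the two ends of the path at ωB97M-V/def2-TZVP//B3LYP-D3(BJ)/def2-SVP in the gas phase. The calculation also has a -37.2 kcal/mol reaction energy in electronic energy between the minima at the two ends of the path at B3LYP-D3(BJ)/def2-SVP in the gas phase. It closes on a -38.9 kcal/mol reaction energy in electronic energy between the separate, relaxed molecules of the two sides at ωB97M-V/def2-TZVP//B3LYP-D3(BJ)/def2-SVP in the gas phase. The blind forecast of -38.0 kcal/mol for the reaction energy in electronic energy between the separate, relaxed molecules of the two sides at ωB97M-V/def2-TZVP//B3LYP-D3(BJ)/def2-SVP in the gas phase came out 0.9 kcal/mol too high, which counts as a hit.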